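Before any number, what do the drawings themselves show? The first partner is `C[C:3]#[N+:1][S-:9]`: a methyl group sits on C3, C3 is triple-bonded to N1, and S9 stands at the other end of the chain, next to N1. N1 is drawn with a plus sign and S9 with a minus sign. The second partner is `c1csc([CH:8]=[O:4])c1`: C8 carries one hydrogen and a thiophene ring, and O4 is double-bonded to C8 and bears nothing else.

Each partner thus offers two reacting atoms, and two pairings are open. In one pairing, C3-C8 forms and S9-O4 forms, and the product is `C[C:3]1=[N:1][S:9][O:4][C@@H:8]1c1cccs1`. The carbon to dipole carbon path: this way round is one of two ways in which these two partners could add; calculation alone does not settle which way such partners take in an experiment. In the other pairing, the carbon to dipole sulfur path, C3-O4 forms and S9-C8 forms, and the product is `C[C:3]1=[N:1][S:9][C@H:8](c2cccs2)[O:4]1`. Each drawn product holds a five-membered ring, and the two rings differ in the order of their members. Both products keep the methyl group and the thiophene ring, and in both C8-O4 drops to a single bond and C3-N1 drops to a double bond.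

A sceptic stops here and asks what the drawings leave open. Which pairing has which barrier? What distinguishes the two saddle points?

Any statement about bonds needs a definition. By bond order is meant the Wiberg bond order in the IAO basis, by charge the IAO charge, at B3LYP-D3(BJ)/def2-SVP. How far have the two forming bonds come at each saddle point? On average the two forming bonds stand at 43% of their change in bond order at the transition state of the carbon to dipole carbon path, alongside a synchronicity of 0.86 at the transition state of the carbon to dipole carbon path. On average the two forming bonds stand at 35% of their change in bond order at the transition state of the carbon to dipole sulfur path, alongside a synchronicity of 0.96 at the transition state of the carbon to dipole sulfur path.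

The height of each saddle point is a separate question, and energies need a convention. Unless something else is named, an energy here is an electronic energy at ωB97M-V/def2-TZVP on geometries from B3LYP-D3(BJ)/def2-SVP in the gas phase, and a barrier is counted from the separated molecules. What do the two barriers come to? From the carbon to dipole carbon path to the carbon to dipole sulfur path the barrier in electronic energy above the separated molecules at ωB97M-V/def2-TZVP//B3LYP-D3(BJ)/def2-SVP in the gas phase goes down by 14.6 kcal/mol, from 19.6 kcal/mol to 5.0 kcal/mol. On that gap, the carbon to dipole sulfur path is favoured over the carbon to dipole carbon path, of the paths computed. What does the method behind the geometries give for the same two barriers? The barrier in electronic energy above the separated molecules at B3LYP-D3(BJ)/def2-SVP in the gas phase on the carbon to dipole sulfur path, 1.6 kcal/mol, is lower than that on the carbon to dipole carbon path, 15.4 kcal/mol.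

And the two products, set against the same starting molecules? The reaction energy in electronic energy between the separate, relaxed molecules of the two sides at ωB97M-V/def2-TZVP//B3LYP-D3(BJ)/def2-SVP in the gas phase on the carbon to dipole sulfur path, -36.4 kcal/mol, is lower than that on the carbon to dipole carbon path, -21.5 kcal/mol.

Where along its path does each saddle point stand? The transition state of the carbon to dipole carbon path is central, and the transition state of the carbon to dipole sulfur path is early.

Next, where does the charge sit at these two structures? Take the aldehyde's own two atoms. The calculation places a charge of 0.13 e on C8 at the transition state of the carbon to dipole carbon path and a charge of -0.45 e on O4. Beside these stand a charge of 0.16 e on C8 at the transition state of the carbon to dipole sulfur path and a charge of -0.43 e on O4.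

The dipole's two ends remain to be read. At the sulfur end, the charge on S9 at the transition state of the carbon to dipole sulfur path, -0.02 e, is more negative than that at the transition state of the carbon to dipole carbon path, 0.25 e. At the carbon end, the charge on C3 at the transition state of the carbon to dipole carbon path, 0.12 e, is more negative than that at the transition state of the carbon to dipole sulfur path, 0.25 e.

Does the charge on C3 at the transition state go along with the barrier here?

In this pair the lower barrier in electronic energy above the separated molecules at ωB97M-V/def2-TZVP//B3LYP-D3(BJ)/def2-SVP in the gas phase goes with the more positive charge on C3 at the transition state.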